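`COC(=O)Oc1cccc(-[n:7]2[n:8][n:9][c:5](C)[n:6]2)c1`

I start with what is drawn. The ring is a tetrazole, with five ring atoms. Going round it I read N7, N8, N9, C5, N6. An aryl group sits on N7, and that aryl ring also carries a carbonate group. A methyl group sits on C5. N6 lies between N7 and C5, and N8 and N9 are neighbours on the other side of the ring.

The step as drawn is `COC(=O)Oc1cccc(-[n:7]2[n:8][n:9][c:5](C)[n:6]2)c1>>COC(=O)Oc1cccc([N-:7][N+:6]#[C:5]C)c1.[N:8]#[N:9]`.

The step drawn here, read from left to right, is a loss of dinitrogen from a 2,5-disubstituted tetrazole to a nitrile imine.

Now I commit to the bookkeeping. C5-N9 breaks. N7-N8 breaks. N8 and N9 leave as a dinitrogen molecule, joined by a triple bond as drawn. C5-N6 is drawn as a triple bond on the right. N7 keeps the aryl group and carries the negative formal charge, and N6 carries the positive one.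

What should the structures lead me to expect? The forecaster reasoned that the ring would give up its stabilisation. The forecaster argued that stretching two ring bonds at once would add to that cost. It thought the new triple bonds would pay back only part of the cost in electronic energy. From that it guessed a figure for the barrier. It expected C5-N9 to lengthen first. The forecaster reasoned that C5 must rehybridise toward linearity, and that pulling N9 away would let N8 and N9 begin to acquire triple-bond character. N7-N8 would then follow, with the aryl-bearing nitrogen releasing the dinitrogen last. The forecaster assumed that the two bonds would stand at different stages of breaking at the saddle point. The transition state should then sit near the middle of the path. The whole change should run as a single stage through one transition state.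

Now I walk the path. Barriers are counted from the minimum at the reactant end of the path; unless something else is named they are given in electronic energy, in the gas phase, at B3LYP-D3(BJ)/def2-SVP. By bond order is meant the Wiberg bond order in the IAO basis.

The bonds to watch are N7-N8 and C5-N9. At 26% of the stretch of the path in which the bonds change the electronic energy at B3LYP-D3(BJ)/def2-SVP in the gas phase is 27.2 kcal/mol above the minimum at the reactant end of the path, with C5-N9 at 1.40 Å (bond order 1.13), N7-N8 at 1.82 Å (0.72).

Do the two bonds change together or one after the other? The blind forecast that C5-N9 would change before N7-N8 along the path does not hold: along the path N7-N8 changes before C5-N9.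

Now each bond alone. N7-N8 is half changed at 32% of the stretch of the path in which the bonds change, and C5-N9 is half changed at 54% of that stretch.

On the overall shape, the blind forecast that the path would run in one stage holds: along the path the bonds change in one stage.

Where does the transition state lie? The transition state lies at 59% of the stretch of the path in which the bonds change.

The blind forecast that the transition state would be central does not hold: the two breaking bonds have made 67% of their change in bond order at the transition state, on average: by that measure (under 40% early, over 60% late) it is late; where it lies on the way, in per cent of the stretch, is another measure.

I go back to C5-N9 and N7-N8 at the saddle. At 59% of the stretch of the path in which the bonds change the electronic energy at B3LYP-D3(BJ)/def2-SVP in the gas phase is 38.4 kcal/mol above the minimum at the reactant end of the path, with C5-N9 at 1.77 Å (bond order 0.54), N7-N8 at 2.19 Å (0.31).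

How high is the saddle? The climb comes out as a barrier of 45.9 kcal/mol in electronic energy above the minimum at the reactant end of the path at ωB97M-V/def2-TZVP//B3LYP-D3(BJ)/def2-SVP in the gas phase. The path itself has a barrier of 38.4 kcal/mol in electronic energy above the minimum at the reactant end of the path at B3LYP-D3(BJ)/def2-SVP in the gas phase.

The blind forecast of 40.0 kcal/mol for the barrier in electronic energy above the minimum at the reactant end of the path at B3LYP-D3(BJ)/def2-SVP in the gas phase came out 1.6 kcal/mol too high, which counts as a hit.

At 59% of the stretch of the path in which the bonds change the path is not yet at its end: the energy there lies 22.0 kcal/mol above the minimum at the product end of the path. The calculation gives a 16.4 kcal/mol reaction energy in electronic energy between the minima at the two ends of the path at B3LYP-D3(BJ)/def2-SVP in the gas phase.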